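`c1ccc([C:4]#[N+:9][S-:3])cc1.C1CC1[CH:5]=[CH2:7]`

How does the group on C5 change this reaction when cyclopropyl is replaced by 3-furyl?

Start with what stays the same. Both reactions use the same partner, `c1ccc([C:4]#[N+:9][S-:3])cc1`, in which a phenyl ring sits on C4, C4 is triple-bonded to N9, and N9 carries S3, the atom with the negative formal charge. Both use an alkene whose C7 end is a methylene end. The cyclopropyl member is drawn as `c1ccc([C:4]#[N+:9][S-:3])cc1.C1CC1[CH:5]=[CH2:7]>>c1ccc([C:4]2=[N:9][S:3][CH2:7][C@H:5]2C2CC2)cc1`, and the 3-furyl member as `c1ccc([C:4]#[N+:9][S-:3])cc1.c1cc([CH:5]=[CH2:7])co1>>c1ccc([C:4]2=[N:9][S:3][CH2:7][C@@H:5]2c2ccoc2)cc1`. In each of them C4-C5 forms and S3-C7 forms, while C5-C7 drops to a single bond. C4-N9 is drawn double in the product. Each product carries a five-membered ring.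

Now the one difference. The varied group sits directly on C5, an atom that gains a bond, and C7 at the other end of the alkene carries hydrogens alone. The cyclopropyl group is a three-membered carbon ring. The 3-furyl group is a five-membered ring with one oxygen. Two questions are open. What does this exchange do to the barrier? And what does each transition state look like, bond by bond?

The level is ωB97M-V/def2-TZVP//B3LYP-D3(BJ)/def2-SVP in the gas phase, the energies are given in electronic energy and a barrier is counted from the separated molecules, unless something else is named. Now put the two members next to each other: from the cyclopropyl member to the 3-furyl member the barrier in electronic energy above the separated molecules at ωB97M-V/def2-TZVP//B3LYP-D3(BJ)/def2-SVP in the gas phase goes down by 3.2 kcal/mol, from 10.8 kcal/mol to 7.6 kcal/mol.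

Let us turn to the transition states. Bond orders are Wiberg bond orders in the IAO basis and charges are IAO charges, at B3LYP-D3(BJ)/def2-SVP. Where on the path do they stand? The transition state is early in both members. The bond to ask about at the start is C4-C5, at the atom that bears the group, and then S3-C7 at the other end of the alkene. Setting these two bonds against each other, at the transition state of the cyclopropyl member, C4-C5 and S3-C7 are about equally far along. How evenly do the two new bonds change in each member? The synchronicity at the transition state of the cyclopropyl member, 1.00, is larger than that at the transition state of the 3-furyl member, 0.89.

What about bond progress and the charges on the reacting atoms? Across the pair, the two members are about the same in the mean share of their change in bond order that the two forming bonds have made, the charge on C4, the charge on S3, the charge on C5 and the charge on C7, all at the transition state.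

Where does each reaction end? The reaction energy in electronic energy between the separate, relaxed molecules of the two sides at ωB97M-V/def2-TZVP//B3LYP-D3(BJ)/def2-SVP in the gas phase for the cyclopropyl member, -50.6 kcal/mol, and that for the 3-furyl member, -49.7 kcal/mol, are about the same.

Finally, set the two barriers side by side again: the barrier in electronic energy above the separated molecules at B3LYP-D3(BJ)/def2-SVP in the gas phase for the cyclopropyl member, 7.0 kcal/mol, is higher than that for the 3-furyl member, 4.5 kcal/mol.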